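`CO[C-:8]([CH:7]=[CH2:4])[N+:6]#[C:3]C>>CO[C:8]1=[CH:7][CH2:4][C:3](C)=[N:6]1`

`CC(=O)c1ccc([C-:8]([CH:7]=[CH2:4])[N+:6]#[C:3]C)cc1>>CC(=O)c1ccc([C:8]2=[CH:7][CH2:4][C:3](C)=[N:6]2)cc1`

One class holds both reactions shown: taken from left to right as drawn, either one is a 1,5-electrocyclisation of a C-vinyl nitrile ylide.

The methoxy member and the 4-acetylphenyl member share one reacting chain: C4 at the vinyl end, then C7, C8, N6 and C3, with a methyl group on C3. The left-hand side of each is an open-chain nitrile ylide: C4 is doubly bonded to C7, C7 is singly bonded to C8, C8 carries a formal negative charge, N6 carries a formal positive charge, and N6 is triply bonded to C3. The right-hand side of each is a neutral five-membered ring. C3-C4 is the new bond; it joins the two ends of the chain, so C3, C4, C7, C8 and N6 make up the ring. No connection between two atoms is gone. C7-C4 drops to a single bond, C8-C7 rises to a double bond, and C3-N6, triple on the left-hand side, is double on the right-hand side. The formal charges on C8 and N6 are absent from the right-hand side. The one changed group is the substituent on C8. In the methoxy member it is a methoxy group, bonded through its oxygen; in the 4-acetylphenyl member it is a benzene ring bonded through one ring carbon, with the acetyl group at the opposite ring position. On both sides of each reaction, this group stands directly on C8, an atom whose bonds change. The acetyl group stands away from the reacting atoms, with the benzene ring between it and C8.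

One definition serves both members: right-hand side less left-hand side, taken between the reactant and the product, each at its lowest located minimum; lower means further towards the negative; at 1.0 kcal/mol or less apart, two reaction energies are too close to call; neither the level nor the medium changes: each number is a reaction energy at B3LYP-D3(BJ)/def2-SVP in the gas phase; neither kind of energy has structures of its own: structures and harmonic frequencies are those of B3LYP-D3(BJ)/def2-SVP; in the free energies the temperature is 298.15 K and each molecule is an ideal gas at 1 atm.

The methoxy member's reaction energy in electronic energy amounts to -45.8 kcal/mol, the 4-acetylphenyl member's to -42.4 kcal/mol: a difference of 3.4 kcal/mol, and the methoxy member lies lower.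

In free energy, -41.8 kcal/mol is computed as the reaction energy of the methoxy member, -38.9 kcal/mol as that of the 4-acetylphenyl member; the difference comes to 2.9 kcal/mol, and the lower value belongs to the methoxy member.

Run the 4-acetylphenyl member's reaction forwards and the methoxy member's backwards, on paper: the energy of that exchange is the 4-acetylphenyl member's reaction energy less the methoxy member's.

The methoxy member's reaction energy shifts by +4.0 kcal/mol between electronic energy and free energy; the 4-acetylphenyl member's shifts by +3.5 kcal/mol; the difference was +3.4 kcal/mol and becomes +2.9 kcal/mol: a change of 0.5 kcal/mol.

For this class the count runs over 112 pairs, which draw on 98 reactions: 0.6 kcal/mol is the median size of a difference's change, 3.9 kcal/mol that of a reaction energy's shift; in eight pairs out of ten the change is 1.1 kcal/mol or less; 81 pairs can be ranked in electronic energy, and in free energy the ranking is unchanged in 78, reversed in none and lost, as too close, in 3; this pair was itself counted.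

Looking ahead to the next pair of this class, the difference in free energy can be put equal to the one in electronic energy, a rule that is off by 1.1 kcal/mol or less eight times out of ten; of the 81 ranked pairs the ranking survives in 78; the 0.6 kcal/mol of a difference compares with 3.9 kcal/mol for a reaction energy on its own: at least double; the 1.1 kcal/mol reflects how the differences scatter, not how accurate the harmonic treatment is.

For this pair the rule is off by 0.5 kcal/mol, a miss within the 1.1 kcal/mol that covers eight pairs in ten; the ranking is the same both times: the methoxy member lies lower in electronic energy and in free energy.

How often such an estimate holds was counted on some computed cases of the class; for further cases it may hold less often.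

B3LYP-D3(BJ)/def2-SVP puts the electronic reaction energies too high: on the same geometries ωB97M-V/def2-TZVP gives -54.4 kcal/mol for the methoxy member and -52.0 kcal/mol for the 4-acetylphenyl member.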